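In `C1CC[C:1]2(C1)[O:4][O:2][O:6][CH2:8]2>>[O:6]=[CH2:8].C1CC[C:1](=[O+:4][O-:2])C1`, the bonds that have to break are C1-C8 and O2-O6. The step drawn here, read from left to right, is a cycloreversion of a primary ozonide to a carbonyl oxide and a carbonyl compound. The reactant `C1CC[C:1]2(C1)[CH2:8][O:6][O:2][O:4]2` is a spiro compound: its five-membered ring of C1, O4, O2, O6 and C8 holds three oxygen atoms in a chain, with O4 bonded to C1 and O6 bonded to C8. C1 is the spiro centre, shared with a cyclopentane ring, and carries two ring carbons besides O4 and C8. C8 is a methylene carbon, bearing two hydrogens besides O6. O6 and C8 end up in formaldehyde, `[CH2:8]=[O:6]`, where O6-C8 rises to a double bond. The carbonyl oxide `[O-:2][O+:4]=[C:1]1CCCC1` has C1-O4 raised to a double bond, a formal positive charge on O4 and a formal negative charge on the terminal O2. Counted from the reactant at its lowest located minimum: electronic energies, gas phase, geometries from B3LYP-D3(BJ)/def2-SVP throughout. From B3LYP/def2-SVP to B3LYP-D3(BJ)/def2-SVP this step's barrier goes from 14.5 kcal/mol to 13.9 kcal/mol: by -0.6 kcal/mol. The 31 steps of its class computed alike show -0.3 kcal/mol in the median for that change, eight of ten between -0.8 kcal/mol and +0.1 kcal/mol: this step lies inside that span. A small median move, -0.3 kcal/mol: the allowance is what to mind; take the barrier at B3LYP/def2-SVP of a next step computed alike and add the median of its class; the barrier at B3LYP-D3(BJ)/def2-SVP should lie within 0.5 kcal/mol of that: of the steps counted, eight of ten or more bear that out. Left as it stands, this step's 14.5 kcal/mol at B3LYP/def2-SVP lies 0.6 kcal/mol from its barrier at B3LYP-D3(BJ)/def2-SVP; once the median is added the distance is 0.3 kcal/mol (the sum: 14.2 kcal/mol): within the allowance. The 31 steps counted include this step.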